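What could the forecaster see, and what not? It saw the drawn structures, the list of changing bonds, and the question. It saw no number. I put myself in the same seat and read the drawing.

The two reactants are `C[CH:4]=O` and `C[C:3](O)=[C:5](C)C`. The product is `C[C:4](=O)[C:5](C)(C)[C@H:3](C)O`. In the aldehyde, C4 bears H4, a methyl group and the carbonyl oxygen. In the enol, C3 bears the hydroxyl group and a methyl group. C5 bears two methyl groups. C3 and C5 are drawn with a double bond.

Now the changes. C5-C4 forms. C3-H4 forms. C4-H4 breaks. C3-C5 drops to a single bond. The reacting atoms are C4, H4, C3 and C5, a ring of four atoms at the transition state. I commit to that and move on.

Next, the forecaster's reasoning. The forecaster pictured C5 as the nucleophilic end that attacks C4. It reasoned that H4 would go over as a hydride to C3. The forecaster thought the hydroxyl group would stabilise positive character at C3. The forecaster argued that the small ring would keep the barrier high. It reasoned that an unfavourable orbital topology would add to the cost. The forecaster judged the thermodynamics to be favourable. The forecaster concluded that the transition state should be central. It expected C4-H4 to be stretched and C3-H4 to be only partly made.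

The RGD1 data set gives the saddle point and the energies: electronic energies at B3LYP-D3/TZVP in the gas phase, each side as the set optimised it, each molecule on its own. Ours, on the set's geometries, are the bond orders (Wiberg, IAO basis) and the IAO charges, at B3LYP-D3(BJ)/def2-SVP. The set assigned the saddle point to this reaction with a trained classifier, and it reports no path followed from it at a DFT level.

I take the geometry at the saddle point, beginning with the hydrogen. The optimised structure has C3-H4 at 1.74 Å at the transition state. On that distance: the forecast of 1.50 Å for C3-H4 came out 0.24 Å too short. The other side of the hydrogen shows C4-H4 at 1.24 Å. The forecast of 1.35 Å for C4-H4 came out 0.11 Å too long, which counts as a hit. The carbon-carbon contact is the third length, and the calculation finds C5-C4 at 1.66 Å.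

Lengths done. Now bond orders. I read a C5-C4 bond order of 0.77 and a C3-H4 bond order of 0.21. For the breaking bond I note a C4-H4 bond order of 0.65. The former double bond shows a C3-C5 bond order of 1.03.

How far has each bond come? For the carbon-carbon bond, C5-C4 has made 82% of its change in bond order. For the two bonds to hydrogen, C3-H4 has made 22% of its change in bond order, and C4-H4 has made 28% of its change in bond order. I set the bonds side by side: at the transition state, C3-H4 is less advanced than C5-C4, and at the transition state, C5-C4 is further along than C4-H4. As a mean, the three forming and breaking bonds have made 44% of their change in bond order on average at the transition state. Where does that put the saddle point? The blind forecast that the transition state would be central holds: this is a central transition state.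

Energies remain. The product side comes with a reaction energy that comes to -21.8 kcal/mol. For the way back I note a reverse barrier above the product that comes to 63.8 kcal/mol. In the forward direction the data set has a barrier above the separate reactants that comes to 42.0 kcal/mol. Against that height, the blind forecast of 40.0 kcal/mol for the barrier came out 2.0 kcal/mol too low, which counts as a hit.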